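Which bonds change in the step `C/[C:6](c1cccc(C(F)(F)F)c1)=[S+:7]\[O-:5].FC(F)(F)[C:2]#[CH:3]>>C[C@:6]1(c2cccc(C(F)(F)F)c2)[S:7][O:5][C:2](C(F)(F)F)=[CH:3]1`, and how high is its barrier?

The ring of atoms in which the bonds change is made up of C6, S7, O5, C2 and C3: at the saddle point these reacting atoms form a ring of five atoms. Three of them come from `C/[C:6](c1cccc(C(F)(F)F)c1)=[S+:7]\[O-:5]`. C6 carries a methyl group and an aryl ring with a trifluoromethyl group in the meta position, and a double bond joins it to S7. S7 bears a formal positive charge, and a single bond joins it to O5, which bears a formal negative charge. This gives a chain of three atoms whose ends are C6 and O5. The other two atoms come from the alkyne `FC(F)(F)[C:2]#[CH:3]`. A triple bond joins C2 and C3; C2 carries the trifluoromethyl group and C3 carries the hydrogen.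

The drawn product `C[C@:6]1(c2cccc(C(F)(F)F)c2)[S:7][O:5][C:2](C(F)(F)F)=[CH:3]1` tells which end meets which. It has a five-membered ring, and walking round it leads from C6 to S7, from S7 to O5, from O5 to C2, from C2 to C3, and from C3 back to C6. So C6-C3 forms, a new carbon-carbon bond, and O5-C2 forms in the same step, a new carbon-oxygen bond. Two bonds form. C6-S7 drops to a single bond, and C2-C3, triple in the alkyne, is a double bond in the ring. Sulfur and oxygen are joined by a single bond in both drawings, and the formal charges are gone from the product. C6 now carries four different groups, the methyl group, the aryl ring, S7 and C3, so it is a stereocentre. What remains is the height of the barrier on the way to this ring.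

Each number in a solvent rests on single points at the gas-phase geometries, in electronic energy at B3LYP-D3(BJ)/def2-SVP, and is set against the gas phase; the barrier is counted from the complex of the two partners; up to 0.5 kcal/mol counts as about the same. The calculation gives a barrier of 16.4 kcal/mol in the gas phase. For acetonitrile, the conductor-like model raises the barrier by 1.4 kcal/mol; SMD raises it by 0.8 kcal/mol. For toluene, the conductor-like model raises the barrier by 0.7 kcal/mol; SMD raises it by 0.3 kcal/mol: the second counts as about the same as in the gas phase. In the conductor-like model the barrier comes out 0.7 kcal/mol higher in acetonitrile than in toluene. The charges are IAO charges. The labelled atoms are C6, S7 and O5 of the chain and C2 and C3 of the alkyne, and at them C6-C3 and O5-C2 form, C6-S7 drops to a single bond and C2-C3 goes from a triple to a double bond. Signs aside, the labelled atoms bear 0.36 e less charge at the transition state than at the reactant end of the path. In every 100 steps computed alike whose labelled atoms bear over 0.10 e less charge, signs aside, at the transition state, acetonitrile in the conductor-like model lowers the barrier in 31, raises it in 33 and leaves it about the same in 36: this step belongs to the 33 with the higher barrier; in SMD acetonitrile raises this step's barrier.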